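What did the forecaster have in hand? Only the drawn structures, the list of bonds that change, and the method and medium that the answer was wanted for. No energy, no distance and no bond order of the calculation was in view.

What do the structures say? The reactants are the amine `C[CH2:2][CH2:6][NH2:1]` and the nitroso compound `CC[N:3]=[O:7]`; the products are `[NH:1]=[CH2:6]` and `CC[N:3]([OH:7])[CH2:2]C`. Two bonds form, C2-N3 and O7-H1. Two bonds break, C2-C6 and N1-H1. C6-N1 rises to a double bond, and N3-O7 drops to a single bond. The reacting atoms N1, H1, O7, N3, C2 and C6 make up a ring of six.

How did the forecaster argue toward a barrier? The forecaster reasoned that the carbon-carbon single bond between two plain methylene carbons would be costly to stretch. It reasoned that the new bonds in the products would roughly repay what is given up, so that no pull from the product side should soften the climb. A high barrier was therefore expected.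

What did it expect of the geometry? The forecaster pictured the migrating carbon between its old and its new partner. It expected C2-C6 to be considerably stretched, and it expected C2-N3 to be long as well.

And the look of the transition state? The forecaster thought that the hydrogen transfer would be advanced while the heavy-atom rearrangement would be only partly made. The forecaster concluded that the transition state should be central.

Where do the atoms stand at the saddle point? The calculation gives C2-N3 at 2.28 Å and O7-H1 at 1.48 Å and C2-C6 at 2.53 Å and N1-H1 at 1.09 Å at the transition state.

What do bond order and charge mean in what comes next? Here the charges are IAO charges and the bond orders are of Wiberg's kind, in the IAO basis, at B3LYP-D3(BJ)/def2-SVP on the data set's geometries.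

How far has each of the four bonds changed? For the two bonds at the migrating carbon the calculation gives this much: C2-C6 has made 75% of its change in bond order at the transition state, and C2-N3 has made 46% of its change in bond order. For the two bonds at the hydrogen: N1-H1 has made 28% of its change in bond order, and O7-H1 has made 25% of its change in bond order. The forecaster's guess that the hydrogen transfer would be advanced does not hold: the transfer lags behind the heavy-atom rearrangement. Over the whole set, on average the four forming and breaking bonds stand at 44% of their change in bond order. The calculation also gives a synchronicity of 0.74 at the transition state.

What of the two bonds that only change their order? The calculation finds a C6-N1 bond order of 1.60 at the transition state and an N3-O7 bond order of 1.39.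

How are the energies counted? In this text barriers are counted from the separate reactants, each as the data set optimised it on its own; unless something else is named they are given in electronic energy, in the gas phase, at B3LYP-D3/TZVP. The saddle point and the energies, at B3LYP-D3/TZVP, come from the RGD1 data set, which assigned the saddle point to this reaction with a trained classifier and reports no path followed from it at a DFT level; ours, on the data set's geometries, are the bond orders and charges, at B3LYP-D3(BJ)/def2-SVP.

How high is the climb? The calculation gives a 60.4 kcal/mol barrier in electronic energy at B3LYP-D3/TZVP in the gas phase (above the separate reactants, each as the data set optimised it on its own).

What separates the two sides? The calculation gives a reaction energy in electronic energy at B3LYP-D3/TZVP in the gas phase (between the molecules of the two sides, each as the data set optimised it on its own) that comes to -1.1 kcal/mol.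

And the way back? For the reverse reaction the calculation gives a reverse barrier in electronic energy at B3LYP-D3/TZVP in the gas phase (above the separate products, each as the data set optimised it on its own) that comes to 61.5 kcal/mol.

What became of the forecast, item by item? On the barrier: the blind forecast of 42.0 kcal/mol for the barrier in electronic energy at B3LYP-D3/TZVP in the gas phase (above the separate reactants, each as the data set optimised it on its own) lies 18.4 kcal/mol under the calculated value.

On the forming bond at the migrating carbon: the blind forecast of 2.10 Å for C2-N3 at the transition state is 0.18 Å shorter than the calculated value.

On the breaking bond at the same carbon: the forecast of 2.15 Å for C2-C6 is 0.38 Å shorter than the calculated value.

On the position of the saddle point: the blind forecast that the transition state would be central holds: the saddle point is central.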